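A: The forecaster saw only the drawn structures, the list of bonds that change, and the method. It saw no number of the calculation. The reactant is `O=[CH:1][NH:6]CCO`, and the products are `[H][H]` and `O=[C:1]=[N:6]CCO`.

B: What do the drawings alone say?

A: H1 sits on C1 and H6 sits on N6, and C1 and N6 are bonded to each other. C1-H1 breaks, N6-H6 breaks, and H6-H1 forms. The four reacting atoms make a ring of four at the transition state.

B: How did the forecaster get from there to a barrier?

A: The forecaster reasoned that a ring this small would give poor overlap for the new bond between the hydrogens. It thought that the two hydrogens carry opposite partial charges only weakly. It also held that the stabilisation of the amide would have to be given up in part while the isocyanate had not yet gained its own. A very high barrier was therefore expected. The hydroxyethyl group on nitrogen was expected to shift the barrier only slightly, and the forecaster judged its hydroxyl too remote to reach the reacting hydrogens.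

B: And the geometry?

A: The forecaster expected a transition state of intermediate character. It guessed that the bond from carbon to hydrogen would be stretched beyond the one from nitrogen to hydrogen. The forecaster reasoned that the hydrogen on nitrogen, being the more acidic, should transfer with less distortion.

B: Then the saddle point itself. What are the reference lengths?

A: The calculation gives C1-H1 measuring 1.10 Å in the reactant as the data set optimised it and N6-H6 measuring 1.00 Å. For the ring, it gives 0.97 Å for H6-H1 and 1.45 Å for C1-H1 and 1.39 Å for N6-H6 at the transition state. The mode belonging to this ring has a single imaginary frequency of 1974i cm-1.

B: Lengths are one gauge. Is there another?

A: Yes, with one definition: by bond order is meant the Wiberg bond order in the IAO basis, by charge the IAO charge, at B3LYP-D3(BJ)/def2-SVP on the data set's geometries. On how far each has come: C1-H1 has made 57% of its change in bond order at the transition state, and N6-H6 has made 66% of its change in bond order. For the new bond, H6-H1 has made 34% of its change in bond order. The calculation also gives the mean: on average the three forming and breaking bonds stand at 53% of their change in bond order.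

B: Do the hydrogens differ in charge there?

A: The calculation gives H1 with a charge of -0.05 e and H6 with a charge of 0.26 e.

B: Now the energies. Under which convention?

A: For everything that comes now, the level is ωB97X-D3/def2-TZVP in the gas phase and the energies are given in electronic energy with zero-point energy, unless something else is named; a barrier is counted from the reactant as the data set optimised it. The energies at ωB97X-D3/def2-TZVP are those of the data set of Grambow, Pattanaik and Green; the set checked that the motion of the imaginary mode fits the bonds that change and reports no path followed down from the saddle point; bond orders, charges and any energy named at B3LYP-D3(BJ)/def2-SVP are ours, on the data set's geometries. The calculation gives a barrier of 80.6 kcal/mol in electronic energy with zero-point energy at ωB97X-D3/def2-TZVP in the gas phase (above the reactant as the data set optimised it).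

B: And the two sides against each other?

A: The calculation gives a reaction energy of 20.5 kcal/mol in electronic energy with zero-point energy at ωB97X-D3/def2-TZVP in the gas phase (between the two sides as the data set optimised them). For the back reaction it gives a reverse barrier of 60.1 kcal/mol in electronic energy with zero-point energy at ωB97X-D3/def2-TZVP in the gas phase (above the products as the data set optimised them together, as one complex).

B: Take the guesses one at a time. The height?

A: On the height, the blind forecast of 76.0 kcal/mol for the barrier in electronic energy with zero-point energy at ωB97X-D3/def2-TZVP in the gas phase (above the reactant as the data set optimised it) came out 4.6 kcal/mol too low.

B: The character of the transition state?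

A: On that point, the blind forecast that the transition state would be central holds: the transition state is central.

B: The bond at carbon?

A: For that length, the blind forecast of 1.50 Å for C1-H1 at the transition state came out 0.05 Å too long, which counts as a hit.

B: The bond at nitrogen?

A: For that length, the forecast of 1.32 Å for N6-H6 came out 0.07 Å too short, which counts as a hit.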